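How far does the barrier of this step differ from one level of theory to the next?

Good question, and the place to begin is the drawing: `CC[C:8](=[O:4])[CH-:6][N+:5]#[C:1]CC(=O)OC>>CC[c:8]1[o:4][c:1](CC(=O)OC)[n:5][cH:6]1`. Read the left side atom by atom. C8 carries an ethyl group and is double-bonded to O4. Its neighbour C6 bears one hydrogen and the formal negative charge. C6 is bonded to N5, which has the formal positive charge, and N5 is triple-bonded to C1. On C1 sits a methylene group that leads on to the methyl ester group. The ethyl and ester-bearing methylene groups therefore stand on the two carbons at the ends of the chain, C8 and C1.

The one new bond drawn is C1-O4, and it closes a five-membered ring of O4, C1, N5, C6 and C8. The step drawn here, read from left to right, is a ring closure of a C-acyl nitrile ylide to an oxazole.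

The saddle point and the minima on both sides were optimised at B3LYP-D3(BJ)/def2-SVP, in gas phase. Every other level here is a single point on those geometries. How high is the barrier at the geometry's own level? What does each other level give, and how far does it stand from that value?

Unless something else is named, barriers are counted from the reactant at its lowest located minimum and given in electronic energy, in the gas phase, at B3LYP-D3(BJ)/def2-SVP. For this ring closure the calculation finds a barrier that comes to 2.8 kcal/mol above the reactant at its lowest located minimum, in electronic energy at B3LYP-D3(BJ)/def2-SVP in the gas phase. For the whole step it has a -40.2 kcal/mol reaction energy between the reactant and the product, each at its lowest located minimum, in electronic energy at B3LYP-D3(BJ)/def2-SVP in the gas phase.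

Take B3LYP/6-31G(d) next. The saddle point there stands at a barrier that comes to 3.6 kcal/mol above the reactant at its lowest located minimum, in electronic energy at B3LYP/6-31G(d)//B3LYP-D3(BJ)/def2-SVP in the gas phase. The two ends of the step are separated by a -41.9 kcal/mol reaction energy between the reactant and the product, each at its lowest located minimum, in electronic energy at B3LYP/6-31G(d)//B3LYP-D3(BJ)/def2-SVP in the gas phase. With B3LYP-D3(BJ)/def2-SVP as the reference, B3LYP/6-31G(d)//B3LYP-D3(BJ)/def2-SVP moves the barrier, counted from the reactant at its lowest located minimum, by no more than 0.8 kcal/mol, in electronic energy in the gas phase: the two values count as about the same.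

Keep that basis set and turn to M06-2X/6-31G(d). This single point yields a barrier that comes to 3.8 kcal/mol above the reactant at its lowest located minimum, in electronic energy at M06-2X/6-31G(d)//B3LYP-D3(BJ)/def2-SVP in the gas phase. The ring closure then carries a -49.5 kcal/mol reaction energy between the reactant and the product, each at its lowest located minimum, in electronic energy at M06-2X/6-31G(d)//B3LYP-D3(BJ)/def2-SVP in the gas phase. With B3LYP-D3(BJ)/def2-SVP as the reference, M06-2X/6-31G(d)//B3LYP-D3(BJ)/def2-SVP moves the barrier, counted from the reactant at its lowest located minimum, by no more than 1.0 kcal/mol, in electronic energy in the gas phase: the two values count as about the same.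

Now PBE0-D3(BJ)/def2-SVP, which shares its basis set with the geometry's own level. The calculation arrives at a barrier that comes to 2.9 kcal/mol above the reactant at its lowest located minimum, in electronic energy at PBE0-D3(BJ)/def2-SVP//B3LYP-D3(BJ)/def2-SVP in the gas phase. Its figure for the whole step is a -46.6 kcal/mol reaction energy between the reactant and the product, each at its lowest located minimum, in electronic energy at PBE0-D3(BJ)/def2-SVP//B3LYP-D3(BJ)/def2-SVP in the gas phase. With B3LYP-D3(BJ)/def2-SVP as the reference, PBE0-D3(BJ)/def2-SVP//B3LYP-D3(BJ)/def2-SVP moves the barrier, counted from the reactant at its lowest located minimum, by no more than 0.1 kcal/mol, in electronic energy in the gas phase: the two values count as about the same.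

That leaves ωB97X-D/6-311+G(d,p). Here the saddle point comes out with a barrier that comes to 3.0 kcal/mol above the reactant at its lowest located minimum, in electronic energy at ωB97X-D/6-311+G(d,p)//B3LYP-D3(BJ)/def2-SVP in the gas phase. Between the two ends stands a -46.0 kcal/mol reaction energy between the reactant and the product, each at its lowest located minimum, in electronic energy at ωB97X-D/6-311+G(d,p)//B3LYP-D3(BJ)/def2-SVP in the gas phase. With B3LYP-D3(BJ)/def2-SVP as the reference, ωB97X-D/6-311+G(d,p)//B3LYP-D3(BJ)/def2-SVP moves the barrier, counted from the reactant at its lowest located minimum, by no more than 0.2 kcal/mol, in electronic energy in the gas phase: the two values count as about the same.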